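The forecaster's first thought on seeing the structures went to what each side brings to this meeting: `C[N+:2](=[CH2:6])[N-:4]C(=O)C(F)(F)F.CO/[CH:9]=[CH:5]/C>>CO[C@H:9]1[CH2:6][N:2](C)[N:4](C(=O)C(F)(F)F)[C@@H:5]1C`. The step drawn here, read from left to right, is a 1,3-dipolar cycloaddition of an azomethine imine to an alkene. Partner A is `[CH2:6]=[N+:2](C)[N-:4]C(=O)C(F)(F)F`, which bears N2, N4 and C6, and partner B is `C/[CH:5]=[CH:9]/OC`, which bears C5 and C9.

Take the atoms of the drawing one at a time. Partner A has a trifluoroacetyl group on N4 and a methylene end at C6, and N2 between them bears a methyl group. Partner B has a methoxy group on C9 and a methyl group on C5. Two bonds form, C6-C9 and N4-C5, and they close a five-membered ring of C9, C6, N2, N4 and C5.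

The forecaster reasoned that the trifluoroacetyl group would pull electron density out of partner A and make C6 its most electrophilic atom. The forecaster reasoned, mistakenly, that the methoxy group would leave C9 the best prepared carbon of partner B; in an enol ether the nucleophilic carbon is the far one, here C5. The forecaster expected C6-C9 to be the first contact and so the shorter of the two bonds at the transition state. The forecaster expected N4-C5 to trail because the trifluoroacetyl group should deactivate N4 and the methyl group on C5 should resist the approach. The forecaster judged the two molecules a well-matched pair, and it expected them to react readily. A pair like that should pass through a transition state that comes early and would still look like the reactants.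

Now to the one structure that stands between the two molecules and the ring. The optimised saddle point has a single imaginary frequency of 364i cm-1, and the path has a single stage. Distances come next, bond by bond. The structure shows a C6-C9 distance of 2.12 Å at the transition state; the forecast of 2.18 Å for C6-C9 came out 0.06 Å too long, which counts as a hit. The other new contact stands at an N4-C5 distance of 2.32 Å. The forecast of 2.50 Å for N4-C5 came out 0.18 Å too long. The finished ring has a C6-C9 distance of 1.54 Å at the product end of the path and an N4-C5 distance of 1.49 Å.

How far have the bonds come at the saddle point? For this question, the charges are IAO charges and the bond orders are of Wiberg's kind, in the IAO basis, at B3LYP-D3(BJ)/def2-SVP. The calculation has a C6-C9 bond order of 0.41 at the transition state and an N4-C5 bond order of 0.26. Measured against the ring, C6-C9 has covered 42% of the way to its product bond order, and N4-C5 has covered 26% of the way to its product bond order. On average the two forming bonds stand at 34% of their change in bond order, and the blind forecast that the transition state would be early holds: the saddle point is early. C6-C9 is further along than N4-C5 at the transition state. The balance between the two new bonds is given as a synchronicity of 0.78 at the transition state. In the motion across the saddle point, of the stretching of the two forming bonds in the imaginary mode, C6-C9 makes up 80%. The old bonds of the two partners stand at a C6-N2 bond order of 1.34 at the transition state and a C9-C5 bond order of 1.45.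

Which orbitals face each other across the space between the molecules? Partner B offers the HOMO of partner B at -5.8 eV at B3LYP-D3(BJ)/def2-SVP and the LUMO of partner B at 0.9 eV at B3LYP-D3(BJ)/def2-SVP. Partner A offers the HOMO of partner A at -6.8 eV at B3LYP-D3(BJ)/def2-SVP and the LUMO of partner A at -2.4 eV at B3LYP-D3(BJ)/def2-SVP. The gap from the HOMO of partner B to the LUMO of partner A at B3LYP-D3(BJ)/def2-SVP, 3.5 eV, is smaller than the gap from the HOMO of partner A to the LUMO of partner B at B3LYP-D3(BJ)/def2-SVP, 7.6 eV. Across the two new contacts, partner B has given up 0.13 e of charge at the transition state, and partner A has taken up 0.13 e of charge at the transition state.

Energy is the last question, and the whole change comes before the climb. Energies are given in electronic energy at ωB97M-V/def2-TZVP//B3LYP-D3(BJ)/def2-SVP in the gas phase and a barrier is counted from the separated molecules, unless something else is named. The two sides of the drawing stand apart by a reaction energy that comes to -43.9 kcal/mol between the separate, relaxed molecules of the two sides, in electronic energy at ωB97M-V/def2-TZVP//B3LYP-D3(BJ)/def2-SVP in the gas phase. Getting the first molecule ready for the meeting takes 17.2 kcal/mol of electronic energy to distort partner A into its transition-state shape at B3LYP-D3(BJ)/def2-SVP in the gas phase. The second one takes 11.7 kcal/mol of electronic energy to distort partner B into its transition-state shape at B3LYP-D3(BJ)/def2-SVP in the gas phase. Once both are bent into shape, they pay back an electronic interaction energy of -21.9 kcal/mol between the two distorted partners at the transition state at B3LYP-D3(BJ)/def2-SVP in the gas phase. The 17.2 kcal/mol of electronic energy to distort partner A, the 11.7 kcal/mol of electronic energy to distort partner B and the electronic interaction energy of -21.9 kcal/mol between them add up to the barrier of 7.0 kcal/mol in electronic energy above the separated molecules at B3LYP-D3(BJ)/def2-SVP in the gas phase. The same bookkeeping stands as a 7.0 kcal/mol barrier above the separated molecules, in electronic energy at B3LYP-D3(BJ)/def2-SVP in the gas phase. The calculation then places the step at a 14.3 kcal/mol barrier above the separated molecules, in electronic energy at ωB97M-V/def2-TZVP//B3LYP-D3(BJ)/def2-SVP in the gas phase. The blind forecast of 11.5 kcal/mol for the barrier in electronic energy above the separated molecules at ωB97M-V/def2-TZVP//B3LYP-D3(BJ)/def2-SVP in the gas phase came out 2.8 kcal/mol too low.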